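Let us stand at the reactant end of the path, with every bond still as drawn, and simply read the molecule. We have `C=[C:3]1[CH-:5][CH2:4][N@@H+:6]1C`. It is a ring of four atoms: C3, C5, C4 and N6. C3 carries a methylene group outside the ring, joined by a double bond. C5 is the carbon with the formal negative charge, and N6, which holds a methyl group and one hydrogen, has the formal positive charge. C4 is the plain methylene member between those two charged atoms.

Now the other end, `C=[C:3]([CH:5]=[CH2:4])[NH:6]C`. The ring is gone and both formal charges with it. The bond N6-C4 breaks. In the same step C5-C4 rises to a double bond. N6 stays on C3 and keeps its methyl group and its hydrogen. So we go from a charged ring to an open, neutral chain, and only one bond is cut.

What do we want to know? Where on the way does the transition state lie? How high is it? What length does the breaking bond have at that place, and what is left of it at the product end?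

Before we read any bond order, a word on meaning: bond orders are Wiberg bond orders in the IAO basis and charges are IAO charges. And before any energy goes on the board: the level is B3LYP-D3(BJ)/def2-SVP in the gas phase and the energies are given in electronic energy, unless something else is named; a barrier is counted from the minimum at the reactant end of the path.

We walk along the path now, and the thing to watch is the distance between the ring nitrogen and its methylene neighbour. As for the shape of the walk, the path runs in one stage. We stop where the energy has its top, and in the calculation the transition state lies at 29% of the stretch of the path in which the bonds change. Looking at the ring there, we find that at 29% of the stretch of the path in which the bonds change the electronic energy at B3LYP-D3(BJ)/def2-SVP in the gas phase is 8.6 kcal/mol above the minimum at the reactant end of the path, with N6-C4 at 1.83 Å (bond order 0.62). Judged by how far the bond changes have come, the transition state is early.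

That stop gives us the height. The path itself has a barrier in electronic energy above the minimum at the reactant end of the path at B3LYP-D3(BJ)/def2-SVP in the gas phase that comes to 8.6 kcal/mol. On the same geometries, the second method yields a barrier in electronic energy above the minimum at the reactant end of the path at ωB97M-V/def2-TZVP//B3LYP-D3(BJ)/def2-SVP in the gas phase that comes to 11.2 kcal/mol.

How does the cleavage go on from that place? Following the bond order of the ring bond along the path, we see that N6-C4 is half changed at 41% of the stretch of the path in which the bonds change.

What remains is the product end. There we look at the same pair of atoms once again and ask how much of their bond is left, and where the energy stands against our starting minimum. Close to the end of the stretch, at 98% of the stretch of the path in which the bonds change the electronic energy at B3LYP-D3(BJ)/def2-SVP in the gas phase is 28.0 kcal/mol below the minimum at the reactant end of the path, with N6-C4 at 2.32 Å (bond order 0.05).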